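The bonds to make and break can be read from the drawing: `[CH:2]#[N+:6][CH2-:1].CC(C)[C:5]#[C:3]C>>CC(C)[C:5]1=[C:3](C)[CH2:1][N:6]=[CH:2]1`. The step drawn here, read from left to right, is a 1,3-dipolar cycloaddition of a nitrile ylide to an alkyne. Two new bonds are needed, C2-C5 and C1-C3, and each joins a carbon of the ylide to a carbon of the alkyne. No bond is gone outright: C5-C3, a triple bond in the alkyne, is a double bond in the product, and the carbon-nitrogen triple bond of the ylide is a double bond there too. No atom leaves either partner. In the ylide `[CH:2]#[N+:6][CH2-:1]`, C2 carries one hydrogen and is triply bonded to N6, which has the formal plus charge; C1 is a methylene carbon with the formal minus charge, attached to N6. The alkyne `C[C:3]#[C:5]C(C)C` has an isopropyl group on C5 and a methyl group on C3. The product `CC1=C(C(C)C)C=NC1` is a five-membered ring with one nitrogen and no formal charges. One set of geometries, optimised at B3LYP-D3(BJ)/def2-SVP, serves both levels; each reaction energy is taken between the separate, relaxed molecules of the two sides; all energies are electronic energies in the gas phase. At B3LYP-D3(BJ)/def2-SVP this step's reaction energy is -89.6 kcal/mol; at B3LYP-D3(BJ)/def2-TZVP it is -84.4 kcal/mol; that is a shift of +5.2 kcal/mol. Over 296 counted steps of this class, the median shift is +5.6 kcal/mol and eight of ten fall between +5.1 kcal/mol and +6.4 kcal/mol; among those counted, this step lies inside that span. With a further step of this class in hand, its reaction energy at B3LYP-D3(BJ)/def2-SVP plus 5.6 kcal/mol stands for the one at B3LYP-D3(BJ)/def2-TZVP, give or take 0.8 kcal/mol, as far as that span reaches from the median; such a margin covers the move from one level to the other and says nothing of the error left at the second. Worked on this step, -89.6 kcal/mol plus 5.6 kcal/mol makes -84.0 kcal/mol, where B3LYP-D3(BJ)/def2-TZVP gives -84.4 kcal/mol, a gap of 0.4 kcal/mol, inside the margin. This step's reaction energy is better taken from ωB97M-V/def2-TZVP, which on the same geometries gives -92.9 kcal/mol.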